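`C[c:2]1[n:1][n:9](-c2ccc(Cl)cc2)[c:8](=O)[o:5]1>>C[C:2]#[N+:1][N-:9]c1ccc(Cl)cc1.O=[C:8]=[O:5]`

`C[c:2]1[n:1][n:9](C2CCCC2)[c:8](=O)[o:5]1>>C[C:2]#[N+:1][N-:9]C1CCCC1.O=[C:8]=[O:5]`

The pair shown is made of two reactions of a single class: from left to right as drawn, a loss of carbon dioxide from a 1,3,4-oxadiazol-2(3H)-one to a nitrile imine each time.

The single change between the two structures is the group on N9: a 4-chlorophenyl ring in the 4-chlorophenyl member, a cyclopentyl ring in the cyclopentyl member. The left-hand side of each reaction holds one molecule, a five-membered ring of N1, C2, O5, C8 and N9, with a methyl group on C2 and a carbonyl oxygen on C8. The right-hand side holds two molecules: carbon dioxide, made up of C8, O5 and the carbonyl oxygen, and the nitrile imine, an open chain of C2, N1 and N9 with the methyl group on C2. In both members, C2-O5 and N9-C8 break, and neither of these two bonds exists on the right-hand side. C2-N1, drawn as a double bond in the ring, is drawn as a triple bond in the nitrile imine. C8-O5, a single bond in the ring, is a double bond in carbon dioxide. The nitrile imine carries a formal positive charge on N1 and a formal negative charge on N9. The changed group is bonded directly to N9 on both sides, so it sits on an atom whose bond breaks, and on the right-hand side it belongs to the nitrile imine.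

Lower means further towards the negative; at 1.0 kcal/mol or less apart, two reaction energies are too close to call; the four reaction energies are electronic energies, computed for the gas phase; right-hand side less left-hand side, taken between the separate, relaxed molecules of the two sides: that is either member's reaction energy; structures are not part of the comparison: reactants and products are those optimised at B3LYP-D3(BJ)/def2-SVP for both levels. At B3LYP-D3(BJ)/def2-SVP, 44.4 kcal/mol is computed as the reaction energy of the 4-chlorophenyl member, 50.6 kcal/mol as that of the cyclopentyl member: a difference of 6.2 kcal/mol, and the 4-chlorophenyl member lies lower. At ωB97M-V/def2-TZVP the reaction energy of the 4-chlorophenyl member is 48.9 kcal/mol and that of the cyclopentyl member 54.4 kcal/mol: a difference of 5.5 kcal/mol, and the 4-chlorophenyl member lies lower. The cyclopentyl member's reaction energy less the 4-chlorophenyl member's equals the energy of an exchange on paper, in which the cyclopentyl member's reaction runs forwards and the 4-chlorophenyl member's backwards. Between B3LYP-D3(BJ)/def2-SVP and ωB97M-V/def2-TZVP the shifts in reaction energy are +4.5 kcal/mol for the 4-chlorophenyl member, +3.8 kcal/mol for the cyclopentyl member: the difference goes from +6.2 kcal/mol to +5.5 kcal/mol, a change of 0.7 kcal/mol. From 41 reactions of this class 86 pairs were formed and counted: one reaction energy shifts by 4.2 kcal/mol and a pair's difference by 0.2 kcal/mol (median sizes); in eight pairs out of ten the difference changes by 0.6 kcal/mol at most; a lower member can be named at B3LYP-D3(BJ)/def2-SVP in 49 pairs: at ωB97M-V/def2-TZVP the same member is lower in 49, the other in none, and the call is too close in none; that count includes this pair. If the pair is a new one of this class, no correction is applied: the difference at B3LYP-D3(BJ)/def2-SVP is taken over at ωB97M-V/def2-TZVP, and eight times out of ten that misses by 0.6 kcal/mol or less; in 49 of the 49 ranked pairs the lower member stays the same; one reaction energy alone shifts by 4.2 kcal/mol in the median, at least double the 0.2 kcal/mol of a difference; the counts compare one setting with the other and give no verdict on either level. This pair: a change of 0.7 kcal/mol in the difference, outside the 0.6 kcal/mol that covers eight pairs in ten; at B3LYP-D3(BJ)/def2-SVP as at ωB97M-V/def2-TZVP, the lower reaction energy belongs to the 4-chlorophenyl member.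

How often such an estimate holds was counted on some computed cases of the class; for further cases it may hold less often.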